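The forecaster had this drawing to go on: `CC(=O)N[C@@H]1NC[C@@H]([C@@](OCC(F)(F)F)([O-:9])[NH+:6]2CCCC2)[C@@H](N=C(N)N)[C@H]1O.c1cc[nH:1][c:4](=[O:3])c1>>CC(=O)N[C@@H]1NC[C@@H]([C@@](OCC(F)(F)F)([OH:9])[N:6]2CCCC2)[C@@H](N=C(N)N)[C@H]1O.c1cc[n:1][c:4]([OH:3])c1`. The forecaster thought of the pyridone as a shuttle that would work on both charged sites of the substrate. The substrate has a six-membered ring with a side carbon that bears O9, N6 and a trifluoroethoxy group. N6 belongs to a five-membered ring, carries H6 and has a formal positive charge, while O9 has a formal negative charge. In the pyridone, N1 carries H1 and C4 is doubly bonded to O3. In the products, O9 carries the former H1, O3 carries the former H6, and neither N6 nor O9 has a formal charge. Two bonds form, O9-H1 and H6-O3, and two break, N6-H6 and N1-H1.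

The forecaster judged that the charge-separated adduct would be poorly stabilised. It reasoned that the alkoxide would be strongly basic despite the trifluoroethoxy group. It also reasoned that the neighbouring ammonium would be a strong acid. The forecaster assumed that the two molecules would lie tightly bound and that N1-H1 would be stretched from the beginning. The barrier should mainly reflect the reorganisation needed to bring the two contacts into line. The forecaster expected N1-H1 to be stretched at the transition state because the demand for charge should be greatest at O9. H6 should remain mainly on N6 at the transition state. As negative charge builds on the pyridone unit, O3 should become more basic and pull H6 across.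

Read left to right, the step is a proton relay through 2-pyridone that turns a zwitterionic tetrahedral adduct into the neutral one.

The neural network potential OrbMol v2 gave energies and geometries alike.

Unless the sentence names something else, read every energy as electronic energy from OrbMol v2 in the gas phase and every barrier as measured from the minimum at the reactant end of the path; at that end the molecules lie together as one complex.

For the height of the saddle point, the calculation finds a barrier that comes to 3.5 kcal/mol. The blind forecast of 3.0 kcal/mol for the barrier was 0.5 kcal/mol too low. The energy balance of the step is a reaction energy that comes to -2.7 kcal/mol between the minima at the two ends of the path, where the products lie together as one complex. Only one starting conformer was followed.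

Geometry comes next. The two bonds that break appear as an N6-H6 distance of 1.04 Å at the reactant end of the path and an N1-H1 distance of 1.05 Å at the reactant end of the path. The optimised saddle point has an N1-H1 distance of 1.34 Å at the transition state. The forecast of 1.25 Å for N1-H1 was 0.09 Å too short. The proton on the substrate's nitrogen appears with an N6-H6 distance of 1.09 Å at the transition state. On the oxygen of the substrate, the computed geometries give an O9-H1 distance of 1.16 Å at the transition state and an O9-H1 distance of 0.99 Å at the product end of the path.

Bond orders are Wiberg's, from GFN2-xTB. The two bonds to H1 show a bond order of 0.49 for O9-H1 at the transition state and a bond order of 0.38 for N1-H1. The two bonds to H6 show a bond order of 0.71 for N6-H6 and a bond order of 0.18 for H6-O3. The carbonyl bond of the pyridone comes in with a bond order of 1.40 for O3-C4.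

One distance remains, the bond that H6 forms to O3, with an H6-O3 distance of 1.01 Å at the product end of the path and an H6-O3 distance of 1.51 Å at the transition state. The forecast of 1.45 Å for H6-O3 was 0.06 Å too short. The potential was fitted to reproduce ωB97M-V/def2-TZVPD. A fit to DFT on like steps lowered the energy of the saddle point by three tenths of a kcal/mol.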